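How high is the barrier of the step `C/[C:9](N)=[N:2]\[CH:7](C)[NH2:4]>>C[C:9](N)(/[N:2]=[CH:7]/C)[NH2:4]`, and what does its transition state look like?

The forecaster thought of this step as a shift of the amino nitrogen N4 over N2, from C7 to C9. It pictured a ring of C9, N2, C7 and N4 at the transition state, with N4 bridging the two carbons. As drawn, N4 sits on C7, C7 is joined to N2, and N2 carries a double bond to C9, which bears an amino group and a methyl group. C9-N4 forms and C7-N4 breaks, while C9-N2 drops to a single bond and C7-N2 rises to a double bond.

The forecaster judged such a four-center migration to be intrinsically costly. It reasoned that the geometry would force poor overlap between the lone pair of N4 and the two carbons at once, and that the ring angles would sit away from ideal values. It expected the lone pair on N4 to begin donating into C9 before the bond to C7 was gone, and it judged that this would help. The forecaster thought the amino group on C9 and the methyl groups mild donors that could ease partial positive charge on the carbons, and it expected them to leave the cost of the ring in place.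

The forecaster argued that the reactant would keep the conjugation of the amidine, while the product would trade it for a simple imine and a carbon C9 carrying three nitrogens. It concluded that the step should be somewhat uphill. That should shift the transition state toward the product, and the forecaster mistakenly took this to mean a forming C9-N4 bond a little longer than the breaking C7-N4 bond, though such a shift shortens the forming bond and lengthens the breaking one. The forecaster inferred from a near-symmetric ring that the transition state would be central.

What follows is electronic energy at ωB97M-V/def2-TZVP on geometries from B3LYP-D3(BJ)/def2-SVP in the gas phase wherever nothing else is named, with each barrier counted from the minimum at the reactant end of the path. In the calculation, the path has a single stage. For the step as a whole the calculation has a reaction energy of 8.7 kcal/mol in electronic energy between the minima at the two ends of the path at ωB97M-V/def2-TZVP//B3LYP-D3(BJ)/def2-SVP in the gas phase. The climb to the saddle point comes to a barrier of 65.3 kcal/mol in electronic energy above the minimum at the reactant end of the path at ωB97M-V/def2-TZVP//B3LYP-D3(BJ)/def2-SVP in the gas phase. The blind forecast of 42.0 kcal/mol for the barrier in electronic energy above the minimum at the reactant end of the path at ωB97M-V/def2-TZVP//B3LYP-D3(BJ)/def2-SVP in the gas phase came out 23.3 kcal/mol too low.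

Of the two bonds to N4, the old one comes as C7-N4 at 1.47 Å at the reactant end of the path, then as C7-N4 at 2.10 Å at the transition state. The forecast of 1.95 Å for C7-N4 came out 0.15 Å too short, which counts as a hit. Its new partner stands as C9-N4 at 1.47 Å at the product end of the path, set against C9-N4 at 2.10 Å at the transition state. The forecast of 2.05 Å for C9-N4 came out 0.05 Å too short, which counts as a hit. Side by side, C9-N4 at the transition state, 2.10 Å, and C7-N4, 2.10 Å, are about the same.

On how the bonds and atoms stand at the saddle point, bond orders are Wiberg bond orders in the IAO basis and charges are IAO charges, at B3LYP-D3(BJ)/def2-SVP. The two bonds to N4 carry a bond order of 0.42 for C9-N4 at the transition state and a bond order of 0.45 for C7-N4. The two bonds to N2 carry a bond order of 1.22 for C9-N2 and a bond order of 1.46 for C7-N2. The migrating nitrogen has a charge of -0.56 e on N4 at the reactant end of the path and a charge of -0.68 e on N4 at the transition state. The carbon that receives it has a charge of 0.28 e on C9 at the reactant end of the path and a charge of 0.35 e on C9 at the transition state. The carbon that releases it has a charge of 0.12 e on C7 at the reactant end of the path and a charge of 0.15 e on C7 at the transition state.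

How far have the bonds come? C9-N4 has made 42% of its change in bond order, and C7-N4 has made 56% of its change in bond order. The two forming and breaking bonds have made 49% of their change in bond order on average. As for the position of the saddle point on the path, the blind forecast that the transition state would be central holds: the transition state is central.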